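`C[C:4]#[C:8]C.Fc1ccccc1[S:1][OH:2]`

Notes to self, reading the drawing. C4 and C8 are the alkyne carbons, and each carries one methyl group. S1 carries O2 and a phenyl ring, with fluorine on the ring carbon next to the one bonded to S1. H2 sits on O2.

The step as drawn: `C[C:4]#[C:8]C.Fc1ccccc1[S:1][OH:2]>>C/[CH:4]=[C:8](\C)[S@@:1](c1ccccc1F)=[O:2]`. The step drawn here, read from left to right, is a syn addition of a sulfenic acid to an alkyne over five centres, giving the vinyl sulfoxide. Left to right, C4-H2 forms and C8-S1 forms, while O2-H2 breaks. C4-C8 is drawn triple on the left and double on the right.

The forecaster reasoned that the atoms would pass through a well-organised cyclic array. It expected sulfur to act as the nucleophilic end, while the hydroxyl proton would be delivered within the same cyclic array. The forecaster thought the two methyl groups would help that delivery slightly. It reasoned that the fluorinated ring would make the sulfur a weaker nucleophile and the proton more acidic. It expected those ring effects to cancel.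

The forecaster expected the reaction to run clearly downhill. It reasoned that new bonds at C4 and C8 would form while a strong sulfur-oxygen double bond would replace the weak O2-H2 bond. It thought the sulfoxide a far more stable state of sulfur than the sulfenic acid.

For the energies, unless something else is named, an energy here is an electronic energy at ωB97M-V/def2-TZVP on geometries from B3LYP-D3(BJ)/def2-SVP in the gas phase, and a barrier is counted from the separated molecules. The calculation gives a 15.9 kcal/mol barrier in electronic energy above the separated molecules at ωB97M-V/def2-TZVP//B3LYP-D3(BJ)/def2-SVP in the gas phase for this saddle point. As to the barrier, the blind forecast of 23.0 kcal/mol for the barrier in electronic energy above the separated molecules at ωB97M-V/def2-TZVP//B3LYP-D3(BJ)/def2-SVP in the gas phase came out 7.1 kcal/mol too high.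

The other possible start is the minimum at the reactant end of the path, the complex of the two partners. From it the saddle point has a 24.5 kcal/mol barrier in electronic energy above the complex of the two partners at ωB97M-V/def2-TZVP//B3LYP-D3(BJ)/def2-SVP in the gas phase. How far apart do the two zeros lie? Counted from the complex of the two partners the barrier in electronic energy at B3LYP-D3(BJ)/def2-SVP in the gas phase is 10.9 kcal/mol higher than counted from the separated molecules. The depth of the complex is no sharp number here: in a double-zeta basis close partners borrow each other's basis functions, and that lowers both the complex and the transition state by a few kcal/mol against the separated molecules.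

Next question: what do other levels give on the same structures? Keeping the structures of the saddle point and of the minima on both sides as B3LYP-D3(BJ)/def2-SVP gave them, the barrier in electronic energy above the separated molecules in the gas phase is 9.5 kcal/mol at B3LYP-D3(BJ)/def2-SVP, 18.9 kcal/mol at M06-2X/6-311+G(d,p), 15.9 kcal/mol at M06-2X/6-31G(d), 14.9 kcal/mol at ωB97X-D/def2-SVP and 15.9 kcal/mol at ωB97M-V/def2-TZVP. Taking these one at a time, in electronic energy in the gas phase, the change from B3LYP-D3(BJ)/def2-SVP to ωB97X-D/def2-SVP//B3LYP-D3(BJ)/def2-SVP raises the barrier, counted from the separated molecules, by 5.4 kcal/mol. Then, in electronic energy in the gas phase, the change from B3LYP-D3(BJ)/def2-SVP to M06-2X/6-31G(d)//B3LYP-D3(BJ)/def2-SVP raises the barrier, counted from the separated molecules, by 6.4 kcal/mol. Finally, in electronic energy in the gas phase, the change from B3LYP-D3(BJ)/def2-SVP to M06-2X/6-311+G(d,p)//B3LYP-D3(BJ)/def2-SVP raises the barrier, counted from the separated molecules, by 9.4 kcal/mol.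

That leaves where the step leads. The step ends with a reaction energy in electronic energy between the minima at the two ends of the path at ωB97M-V/def2-TZVP//B3LYP-D3(BJ)/def2-SVP in the gas phase that comes to -17.6 kcal/mol. The path shows a reaction energy in electronic energy between the minima at the two ends of the path at B3LYP-D3(BJ)/def2-SVP in the gas phase that comes to -11.1 kcal/mol. The molecules show a reaction energy in electronic energy between the separate, relaxed molecules of the two sides at ωB97M-V/def2-TZVP//B3LYP-D3(BJ)/def2-SVP in the gas phase that comes to -27.1 kcal/mol. The blind forecast of -28.0 kcal/mol for the reaction energy in electronic energy between the separate, relaxed molecules of the two sides at ωB97M-V/def2-TZVP//B3LYP-D3(BJ)/def2-SVP in the gas phase came out 0.9 kcal/mol too low, which counts as a hit.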